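We begin with the ring in which the bonds change, and we put the whole step on the board: `COC(=O)[CH:4]=[N+:6]=[N-:3].COC[C:1](C)=[S:8]>>COC[C@:1]1(C)[N:3]=[N:6][C@@H:4](C(=O)OC)[S:8]1`. Five atoms make up that ring, walking round the product: C1, N3, N6, C4 and S8. As drawn, from left to right, this step is a 1,3-dipolar cycloaddition of a diazo compound to a thiocarbonyl group. Partner A is `COC(=O)[CH:4]=[N+:6]=[N-:3]`, which bears N3, C4 and N6, and partner B is `COC[C:1](C)=[S:8]`, which bears C1 and S8. Reading the drawing, two bonds form, C4-S8 and N3-C1. C4-N6 drops to a single bond, and S8-C1 drops to a single bond too. N6-N3 is the link between the two nitrogens, drawn double on both sides. C4 carries a hydrogen and the ester group; C1 carries a methyl group and a methoxymethyl group. Which pairing of frontier orbitals lies closer in energy? The gap from the HOMO of partner A to the LUMO of partner B at B3LYP-D3(BJ)/def2-SVP, 4.7 eV, is larger than the gap from the HOMO of partner B to the LUMO of partner A at B3LYP-D3(BJ)/def2-SVP, 3.9 eV. Now we turn to the saddle point: how long are the new bonds there? The optimised structure has lengths of 2.45 Å for C4-S8 and 2.17 Å for N3-C1 at the transition state. In the finished ring we read C4-S8 measuring 1.84 Å at the product end of the path and N3-C1 measuring 1.48 Å. By bond order is meant the Wiberg bond order in the IAO basis, by charge the IAO charge. Is one new bond ahead of the other, and where does the saddle point lie between reactants and product? The bond order of C4-S8 at the transition state, 0.33, and that of N3-C1, 0.34, are about the same. The two forming bonds have made 34% of their change in bond order on average at the transition state. The transition state is early. What of the bonds on the ring that are being rewritten? At the saddle point we find a C4-N6 bond order of 1.29 at the transition state, an S8-C1 bond order of 1.48 and an N6-N3 bond order of 2.28. Does the path pause anywhere on the way? The path has a single stage, and along the path C4-S8 and N3-C1 change together. We come now to energies. Energies are given in free energy (harmonic, 1 atm) at B3LYP-D3(BJ)/def2-SVP in the gas phase, unless something else is named, and a barrier is counted from the separated molecules. How high is the climb, and does it shift with the functional? In the calculation, keeping the structures of the saddle point and of the minima on both sides as B3LYP-D3(BJ)/def2-SVP gave them, the barrier in free energy (harmonic, 1 atm) above the separated molecules in the gas phase is 19.2 kcal/mol at B3LYP-D3(BJ)/def2-SVP, 21.9 kcal/mol at M06-2X/6-31G(d), 21.6 kcal/mol at PBE0-D3(BJ)/def2-TZVP and 25.8 kcal/mol at ωB97X-D/6-311+G(d,p). Where does the step end? The calculation arrives at a reaction energy in free energy (harmonic, 1 atm) between the separate, relaxed molecules of the two sides at B3LYP-D3(BJ)/def2-SVP in the gas phase that comes to -6.9 kcal/mol.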